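Structure first: `O=C(c1ccc(F)cc1)c1c[n:9][c:4](-[c:11]2[cH:3]ccc[c:6]2[C:8](F)([F:2])[F:10])[n:7]1S(=O)(c1ccccc1)=[O:1]`. Begin at the fluorine on the far benzene ring and walk inward. That ring feeds a ketone carbon, and the ketone carbon sits on the imidazole ring, on the carbon bonded to N7. N7 carries a sulfonyl group with its own phenyl ring. Step from N7 to C4, and there hangs the last benzene ring, joined through C11. The bond C11-C4 is the moving part. The motion is a rotation about the bond between two aromatic rings, by way of the flat form. Next to the axis, C6 bears a trifluoromethyl group, C3 bears a hydrogen, N7 bears a sulfonyl group and N9 is bare. In the flat form C6 lines up with N9, and C3 with N7. Geometries and energies come from OrbMol v2, a neural network potential.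

Before any number came out, the forecaster went through the two edges of the flat form. It judged that at one edge the fluorines repelled the nitrogen lone pair and the group stayed wide, while at the other the hydrogen pressed against the sulfur and its oxygens, each edge strained but neither a direct meeting of two large groups. It then counted the relief: the imidazole ring splayed its substituents outward, the exocyclic bond could bend, the sulfonyl group could tilt out of plane and the angle at C11 could open. It also credited the flat form with a little recovered conjugation, and it settled on a moderate barrier instead of a large one. For the start, it reasoned that the sulfonyl and trifluoromethyl groups together pushed the rings far from coplanar. It stopped short of full perpendicularity, citing residual conjugation and a contact between the sulfonyl group and the aryl face, which favoured a tilt.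

Now the calculation, and first what stands behind it. The potential learned to reproduce ωB97M-V/def2-TZVPD energies and forces. Geometry comes next, read along the path in order. The twist about C11-C4 moves from about 60° through 16° at the top to about 80°. At the outset C11-C4 is 1.48 Å, at the top 1.49 Å, at the finish 1.48 Å. At the top the torsion C6-C11-C4-N7 comes to 163°. Then the energy. The zero is the first minimum, the scale gas-phase electronic energy. The path makes a climb of 14.7 kcal/mol to the saddle point. Only one starting conformer was followed. The end lies at 0.9 kcal/mol against the start, which counts as level. On the barrier the forecaster said 12.0 kcal/mol, which is 2.7 kcal/mol too low.

Next come the contacts, edge by edge. At the top, where C6 meets N9, F10···N9 is down to 2.64 Å. On the edge where C3 faces N7, the closest contact at the top is H3···O1 at 2.08 Å. The group joined through C6-C8 turns as well: at the top the dihedral angle C11-C6-C8-F2 comes to 78°. Back to the opening geometry for the second verdict. On the twist at the start the forecaster said 70°, which is about 10° too wide. One limit goes in these notes as well. The passage with C6 facing N7 was not computed.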